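Start with what hangs on the reacting atoms in `C[S:6][O:4][CH2:2][C:7]#[C:1]c1ccccc1F>>C[S@@:6](=[O:4])[C:1](c1ccccc1F)=[C:7]=[CH2:2]`. S6 carries a methyl group, and C1, one end of the alkyne, carries a phenyl ring with a fluorine on the ring carbon next to the point of attachment. The step drawn here, read from left to right, is a [2,3]-sigmatropic rearrangement of a propargylic sulfenate to an allenyl sulfoxide. The reactant is an open chain of five reacting atoms: S6 has a single bond to O4, O4 a single bond to the methylene carbon C2, C2 a single bond to C7, and C7 a triple bond to C1. New on the product side is C1-S6, which joins the two ends of that chain; the reacting atoms form a ring of five atoms at the transition state. Gone is C2-O4. O4-S6 rises to a double bond, C7-C2 rises to a double bond, and C1-C7, a triple bond in the reactant, is a double bond in the product. The product is a sulfoxide, with S6 drawn as a stereocentre of one configuration. Its allene has C7 as the middle carbon, C2 as the methylene end with two hydrogens, and C1 as the end bearing the aryl ring and sulfur. The comparison is of electronic energies in the gas phase; the two levels differ in how the energy is computed, not in the structures: the geometries are those of B3LYP-D3(BJ)/def2-SVP; reaction energies are differences between the reactant and the product, each at its lowest located minimum. This step's reaction energy is 2.0 kcal/mol at M06-2X/def2-TZVP and -1.3 kcal/mol at ωB97M-V/def2-TZVP, a shift of -3.3 kcal/mol; so the reaction energy changes sign with the level. For this class (138 counted steps), the median shift is -2.6 kcal/mol and eight of ten fall between -3.4 kcal/mol and -1.9 kcal/mol; this step, one of those counted, lies inside that span. For a further step of this class, the class's rule gives that step's reaction energy at ωB97M-V/def2-TZVP as the one at M06-2X/def2-TZVP less 2.6 kcal/mol, allowing 0.8 kcal/mol (how far that span reaches from its median); it is the shift's spread that the margin measures: how near either level comes to the true value is another matter. On this step: 2.0 kcal/mol less 2.6 kcal/mol gives -0.6 kcal/mol; the value computed at ωB97M-V/def2-TZVP is -1.3 kcal/mol, a gap of 0.7 kcal/mol, inside the margin; without the median shift the two values lie 3.3 kcal/mol apart.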